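Looking at two molecules of `CO`, the forecaster pictured a single four-centre exchange. It reasoned that the four reacting atoms would all change partners in one cyclic arrangement, with no charge-separated species between the two sides.

For my own bookkeeping, the labelled reaction is `O[CH3:4].C[OH:7]>>C[O:7][CH2:4]O.[H][H]`. Read off the drawing: C4 carries a hydroxyl group and H4 in one reactant, and O7 carries a methyl group and H7 in the other. C4-H4 breaks and O7-H7 breaks. C4-O7 forms and H4-H7 forms. The products are `C[O:7][CH2:4]O` and `[H][H]`. The reacting atoms C4, H4, H7 and O7 make a ring of four at the saddle point.

Now the forecaster's reasoning on the barrier. The forecaster argued that a ring of four atoms would force the two hydrogens toward each other while they were partly bonded to their old partners. It reasoned that orbital overlap in such a ring should be poor, so that a lot of bond energy would have to be spent before the two new bonds could repay it. The forecaster thought the hydroxyl group on C4 would help somewhat, and it thought the methyl group on O7 would hardly matter. It expected the swap of bonds to cost energy overall, and from that plus the cramped ring it expected a very high barrier.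

On geometry, the forecaster expected the new bond between the two hydrogens to be clearly bonding at the saddle point, though stretched beyond its value in dihydrogen. It expected the bond from O7 to H7 to be substantially stretched. The forecaster inferred that the saddle point should look like the products, hence late.

Next, what the calculation gives, geometry before energies. The saddle point shows lengths of 1.32 Å for H4-H7 and 2.27 Å for C4-O7 and 2.16 Å for C4-H4 and 1.03 Å for O7-H7 at the transition state. A note on terms: by bond order is meant the Wiberg bond order in the IAO basis, by charge the IAO charge, at B3LYP-D3(BJ)/def2-SVP on the data set's geometries. In those terms the calculation gives a bond order of 0.23 for H4-H7 at the transition state and a bond order of 0.63 for O7-H7. On how much each breaking bond has changed: C4-H4 has made 69% of its change in bond order, and O7-H7 has made 28% of its change in bond order. On the two forming bonds: H4-H7 has made 23% of its change in bond order, and C4-O7 has made 27% of its change in bond order. Over all four: on average the four forming and breaking bonds stand at 37% of their change in bond order. The charges are worth keeping too: the calculation gives H4 with a charge of -0.44 e and H7 with a charge of 0.28 e.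

Convention for the energies: unless something else is named, an energy here is an electronic energy at B3LYP-D3/TZVP in the gas phase, and a barrier is counted from the separate reactants, each as the data set optimised it on its own. The RGD1 data set gives the energies, at B3LYP-D3/TZVP; ours, on the set's geometries, are the bond orders and charges, at B3LYP-D3(BJ)/def2-SVP; the set assigned the saddle point to this reaction with a trained classifier, and it reports no path followed from it at a DFT level. The calculation gives an 88.9 kcal/mol barrier in electronic energy at B3LYP-D3/TZVP in the gas phase (above the separate reactants, each as the data set optimised it on its own). Between the two sides it gives a 12.7 kcal/mol reaction energy in electronic energy at B3LYP-D3/TZVP in the gas phase (between the molecules of the two sides, each as the data set optimised it on its own). For the back reaction it gives a 76.2 kcal/mol reverse barrier in electronic energy at B3LYP-D3/TZVP in the gas phase (above the separate products, each as the data set optimised it on its own).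

Verdicts, item by item. On the barrier: the blind forecast of 90.0 kcal/mol for the barrier in electronic energy at B3LYP-D3/TZVP in the gas phase (above the separate reactants, each as the data set optimised it on its own) came out 1.1 kcal/mol too high, which counts as a hit. On the hydrogen-hydrogen distance: the blind forecast of 1.02 Å for H4-H7 at the transition state came out 0.30 Å too short. On the oxygen-hydrogen distance: the forecast of 1.30 Å for O7-H7 came out 0.27 Å too long. On the character of the saddle point: the blind forecast that the transition state would be late does not hold: this is an early transition state.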